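The forecaster thought of a ketene meeting an aldehyde on seeing the structures, and it reasoned that a formal cycloaddition should give a four-membered lactone. Partner A is `C[C:9](=[C:6]=O)C(C)C`, which bears C6 and C9, and partner B is `[O:3]=[CH:7]C1CC1`, which bears O3 and C7. In partner A, C9 carries a methyl group and an isopropyl group and is doubly bonded to C6, which is doubly bonded to the ketene oxygen. In partner B, C7 carries a hydrogen and a cyclopropyl group and is doubly bonded to O3. Two bonds form, C9-C7 and C6-O3. C9-C6 drops to a single bond, and C7-O3 drops to a single bond. The ring of the product runs from C9 to C6, on to O3 and C7, and back to C9. C6 ends as the carbonyl carbon of the lactone and O3 as its ring oxygen. The product has a quaternary carbon at C9 beside C7, which keeps its hydrogen and its cyclopropyl group.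

The forecaster reasoned that the central ketene carbon C6 would be the electrophile and that O3 would be the nucleophile. It concluded that C6-O3 should be well developed at the transition state. It expected C9-C7 to stay remote from its final length there. The forecaster judged the transition state central overall. The forecaster reasoned that an uncatalysed addition of this kind should pay for charge separation that nothing would stabilise. It argued that the alkyl groups on C9 would slightly raise the energy of the ketene's acceptor orbital. It thought the cyclopropyl group a mild donor, which would leave O3 a reasonable nucleophile. It judged that a quaternary C9 next to the cyclopropyl-bearing C7 would add to the cost.

In the calculation, the path has a single stage, and its saddle point has a single imaginary frequency of 275i cm-1. That mode moves both new bonds: of the stretching of the two forming bonds in the imaginary mode, C6-O3 makes up 69%. The geometry of the saddle point is the next matter. The optimised transition state has C9-C7 at 2.57 Å at the transition state; the forecast of 2.45 Å for C9-C7 was 0.12 Å too short, which counts as a hit. The same structure shows C6-O3 at 1.61 Å; the forecast of 1.95 Å for C6-O3 was 0.34 Å too long. The finished lactone has C9-C7 at 1.56 Å at the product end of the path and C6-O3 at 1.36 Å.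

How far each bond has come needs a definition: by bond order is meant the Wiberg bond order in the IAO basis, by charge the IAO charge, at B3LYP-D3(BJ)/def2-SVP. The two new bonds appear as C9-C7 with a bond order of 0.26 at the transition state and C6-O3 with a bond order of 0.61. The two old double bonds appear as C9-C6 with a bond order of 1.34 and C7-O3 with a bond order of 1.35. Put as progress, C9-C7 has made 28% of its change in bond order, and C6-O3 has made 57% of its change in bond order. At the transition state, C6-O3 is further along than C9-C7. The two forming bonds have made 42% of their change in bond order on average at the transition state, and the blind forecast that the transition state would be central holds: this is a central transition state.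

Charge between the partners is the next matter: partner A has taken up 0.13 e of charge at the transition state, and partner B has given up 0.13 e of charge at the transition state. Partner B carries a charge of -0.40 e on O3 at the reactant end of the path, next to a charge of -0.33 e on O3 at the transition state. Partner A carries a charge of 0.40 e on C6 at the reactant end of the path, next to a charge of 0.42 e on C6 at the transition state.

The energy of the saddle point can now be taken apart. Barriers are counted from the complex of the two partners; unless something else is named they are given in electronic energy, in the gas phase, at B3LYP-D3(BJ)/def2-TZVP//B3LYP-D3(BJ)/def2-SVP. The first cost is 30.5 kcal/mol of electronic energy to distort partner A into its transition-state shape at B3LYP-D3(BJ)/def2-SVP in the gas phase. The second is 7.0 kcal/mol of electronic energy to distort partner B into its transition-state shape at B3LYP-D3(BJ)/def2-SVP in the gas phase. Against these stands an electronic interaction energy of -15.5 kcal/mol between the two distorted partners at the transition state at B3LYP-D3(BJ)/def2-SVP in the gas phase. The 30.5 kcal/mol of electronic energy to distort partner A, the 7.0 kcal/mol of electronic energy to distort partner B and the electronic interaction energy of -15.5 kcal/mol between them add up to the barrier of 22.0 kcal/mol in electronic energy above the separated molecules at B3LYP-D3(BJ)/def2-SVP in the gas phase. The step as a whole comes with a -20.2 kcal/mol reaction energy in electronic energy between the minima at the two ends of the path at B3LYP-D3(BJ)/def2-TZVP//B3LYP-D3(BJ)/def2-SVP in the gas phase. The height of the saddle point comes out as a 29.8 kcal/mol barrier in electronic energy above the complex of the two partners at B3LYP-D3(BJ)/def2-TZVP//B3LYP-D3(BJ)/def2-SVP in the gas phase; the blind forecast of 28.0 kcal/mol for the barrier in electronic energy above the complex of the two partners at B3LYP-D3(BJ)/def2-TZVP//B3LYP-D3(BJ)/def2-SVP in the gas phase was 1.8 kcal/mol too low, which counts as a hit. With the geometries unchanged, a better level, ωB97M-V/def2-TZVP, gives this step a barrier of 31.3 kcal/mol above the complex of the two partners and a reaction energy of -28.6 kcal/mol.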